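Bonds to make in `C[N-:5][N+:7]#[C:3]c1ccccc1.C[N:1]=[CH2:2]>>C[N:5]1[N:7]=[C:3](c2ccccc2)[N:1](C)[CH2:2]1`: C3-N1 forms and N5-C2 forms. Nothing has to break outright: N1-C2 drops to a single bond, and C3-N7 goes from triple to double as drawn. C3 carries the phenyl ring, N1 and N5 each carry a methyl group, and C2 is a methylene end. The product ring has five atoms: N5, N7, C3, N1 and C2. As drawn, from left to right, this step is a 1,3-dipolar cycloaddition of a nitrile imine to an imine. Partner A is `C[N-:5][N+:7]#[C:3]c1ccccc1`, which bears C3, N5 and N7, and partner B is `[CH2:2]=[N:1]C`, which bears N1 and C2.

Open points for later me: which partner gives electrons? Which new bond moves first, and is there a halt along the way? Where does the saddle point lie between the two ends? How high is it, and where does the step finish?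

For everything below, the charges are IAO charges and the bond orders are of Wiberg's kind, in the IAO basis, at B3LYP-D3(BJ)/def2-SVP. Electrons first: the frontier orbitals of the two partners are the place to look, and the gap from the HOMO of partner A to the LUMO of partner B at B3LYP-D3(BJ)/def2-SVP, 5.0 eV, is smaller than the gap from the HOMO of partner B to the LUMO of partner A at B3LYP-D3(BJ)/def2-SVP, 5.7 eV. At the saddle point itself, the partners carry a net charge of -0.01 e on partner A at the transition state and a net charge of 0.01 e on partner B at the transition state.

Geometry next. The optimised saddle point has 2.16 Å for C3-N1 and 2.49 Å for N5-C2 at the transition state, while the product end has a C3-N1 distance of 1.41 Å at the product end of the path and an N5-C2 distance of 1.46 Å. How far has each new bond come? C3-N1 has made 23% of its change in bond order at the transition state, and N5-C2 has made 17% of its change in bond order. For the bonds already in place, the structure has a bond order of 2.03 for C3-N7, a bond order of 1.77 for N1-C2 and a bond order of 1.42 for N5-N7. As for the sequence, along the path C3-N1 changes before N5-C2, and the path has a single stage. Position on the path: the two forming bonds have made 20% of their change in bond order on average at the transition state, and the transition state is early.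

Now the energies. Energies are given in electronic energy at ωB97X-D/def2-TZVP//B3LYP-D3(BJ)/def2-SVP in the gas phase, unless something else is named, and a barrier is counted from the complex of the two partners. The calculation gives a 9.6 kcal/mol barrier in electronic energy above the complex of the two partners at ωB97X-D/def2-TZVP//B3LYP-D3(BJ)/def2-SVP in the gas phase. And where does the step finish? Next comes a -59.3 kcal/mol reaction energy in electronic energy between the minima at the two ends of the path at ωB97X-D/def2-TZVP//B3LYP-D3(BJ)/def2-SVP in the gas phase.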